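`C[Si](C)(C)O[C:6]1=[CH:5][C@@H:1](C)[S:3](=O)(=O)[CH2:2]1>>C[Si](C)(C)O[C:6](/[CH:5]=[CH:1]/C)=[CH2:2].O=[S:3]=O`

`C[C@H:1]1[CH:5]=[C:6](c2cccc(Cl)c2)[CH2:2][S:3]1(=O)=O>>C/[CH:1]=[CH:5]/[C:6](c1cccc(Cl)c1)=[CH2:2].O=[S:3]=O`

The two reactions drawn here belong to one class: read from left to right, each is a cheletropic loss of sulfur dioxide from a 3-sulfolene to a diene.

Same in both: the ring and what happens to it. Each reactant is a five-membered cyclic sulfone with one carbon-carbon double bond in the ring. Going round it: S3, which carries two oxygens, then C1 with its methyl group, then C5, then C6, then C2, a methylene carbon, and back to S3. C5 and C6 are the doubly bonded pair. Two bonds break, C1-S3 and C2-S3, and S3 leaves the carbon chain with both its oxygens. No pair of atoms that stood apart in the reactant ends up bonded. In the same step, C5-C6 drops to a single bond, C1-C5 rises to a double bond, and C6-C2 rises to a double bond.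

The one change is the group on C6. In the trimethylsiloxy member, an oxygen links C6 to a silicon carrying three methyl groups. In the 3-chlorophenyl member, C6 is bonded directly to a benzene ring, with chlorine meta to that link. C6 has no bond to S3. It sits next to C2, whose bond to S3 breaks, and it is an end of both C5-C6 and C6-C2.

Products, for each member: sulfur dioxide and an open-chain diene. Its four-carbon backbone runs from the methylene end C2 through C6, which keeps its group, and C5 to C1, which keeps its methyl.

For either member a barrier is the height above the reactant at its lowest located minimum; gaps of 1.0 kcal/mol or less are left uncalled; the kind of energy and the medium stay the same throughout: electronic energy, in the gas phase; the geometries come from B3LYP-D3(BJ)/def2-SVP for both levels.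

At B3LYP-D3(BJ)/def2-SVP the calculation gives 15.1 kcal/mol for the trimethylsiloxy member and 19.7 kcal/mol for the 3-chlorophenyl member, a gap of 4.6 kcal/mol with the trimethylsiloxy member as the lower.

The trimethylsiloxy member comes to a barrier of 29.4 kcal/mol at ωB97M-V/def2-TZVP, the 3-chlorophenyl member to one of 32.4 kcal/mol; between the two lies a gap of 3.0 kcal/mol, the trimethylsiloxy member being the lower.

The trimethylsiloxy member's barrier moves by +14.3 kcal/mol from B3LYP-D3(BJ)/def2-SVP to ωB97M-V/def2-TZVP, the 3-chlorophenyl member's by +12.7 kcal/mol; the gap, the 3-chlorophenyl member's barrier less the trimethylsiloxy member's, goes from +4.6 kcal/mol to +3.0 kcal/mol: a move of 1.6 kcal/mol.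

Over 438 counted pairs, made of 294 reactions of this class, the sizes of the moves have these medians: 13.9 kcal/mol for a barrier, 0.6 kcal/mol for a gap; for eight of ten gaps the move is 1.2 kcal/mol or less; taken over the 266 pairs whose gap is called at B3LYP-D3(BJ)/def2-SVP: the same order at ωB97M-V/def2-TZVP in 229, the other order in none, too close to call in 37; the class's count takes in this pair too.

As for a further pair of this class, the gap at ωB97M-V/def2-TZVP is usually found within 1.2 kcal/mol of the gap at B3LYP-D3(BJ)/def2-SVP; against a gap's 0.6 kcal/mol, a barrier's own median move is 13.9 kcal/mol: twice as much or more; how true either level is lies outside these numbers.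

Worked on this pair: a move of 1.6 kcal/mol, beyond the allowance of 1.2 kcal/mol; the trimethylsiloxy member has the lower barrier at B3LYP-D3(BJ)/def2-SVP and at ωB97M-V/def2-TZVP alike: the order holds.

How often such an estimate holds was counted on some computed cases of the class; for further cases it may hold less often.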